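Student: How far does the barrier of this ring closure depend on the level at which it is evaluated?

Tutor: Let us start with the molecule as drawn, `C/[C:3](C[CH:1]=O)=[CH:6]/N`. C1 is the aldehyde carbon; it carries the carbonyl oxygen and the hydrogen H1, and a methylene group links it to C3. C3 is one end of a carbon-carbon double bond and also bears a methyl group. The other end of that double bond is C6, which holds an amino group and one hydrogen of its own.

Now look at the product, `C[C:3]1([CH2:6]N)C[C:1]1=O`. C3 is bonded to C1 there, so a ring of three carbons has closed, made of C3, the methylene carbon and C1, and C1 keeps its carbonyl oxygen. H1 has left C1 and sits on C6, which has turned into the carbon of an aminomethyl group. Reading the changes bond by bond: C3-C1 forms, C6-H1 forms, C1-H1 breaks, and C3-C6 drops to a single bond. All of this happens in the same step. At the saddle point the reacting atoms C1, C3, C6 and H1 form a ring of four atoms.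

Before any energy, the convention: the level is B3LYP-D3(BJ)/def2-SVP in the gas phase and the energies are given in electronic energy, unless something else is named; a barrier is counted from the minimum at the reactant end of the path. The saddle point and the minima on both sides of it were optimised at that level, and every other level is a single point on those structures.

What is open, then? What does the dispersion term do to the barrier? What does the change to each of the other two levels do to it? And how high does the barrier stand at each of them?

Take the dispersion term to begin with: at B3LYP-D3(BJ)/def2-SVP, in electronic energy, the D3(BJ) dispersion term moves the barrier, counted from the minimum at the reactant end of the path, by 0.3 kcal/mol, which counts as about the same.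

Next comes the change of level, for which the calculation finds that, set against B3LYP-D3(BJ)/def2-SVP, M06-2X/def2-TZVP//B3LYP-D3(BJ)/def2-SVP raises the barrier, counted from the minimum at the reactant end of the path, by 1.8 kcal/mol, both in electronic energy in the gas phase.

For the remaining level, set against B3LYP-D3(BJ)/def2-SVP, ωB97M-V/def2-TZVP//B3LYP-D3(BJ)/def2-SVP raises the barrier, counted from the minimum at the reactant end of the path, by 2.6 kcal/mol, both in electronic energy in the gas phase.

With the shifts told, here are the barriers themselves for the transfer of H1 and the closure of the ring: keeping the structures of the saddle point and of the minima on both sides as B3LYP-D3(BJ)/def2-SVP gave them, the barrier in electronic energy above the minimum at the reactant end of the path in the gas phase is 70.4 kcal/mol at B3LYP-D3(BJ)/def2-SVP, 70.1 kcal/mol at B3LYP/def2-SVP, 72.2 kcal/mol at M06-2X/def2-TZVP and 73.0 kcal/mol at ωB97M-V/def2-TZVP.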